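Look at these two drawings side by side: `[H]/[N:1]=[CH:2]\C.O=[CH:5][NH:14]O>>C[C@@H:2]([NH:1][NH:14]O)[CH:5]=O` and `C[CH:12]=[O:7].O=[CH:8][CH2:9][OH:4]>>C[CH:12]([OH:7])[CH2:9][O:4][CH:8]=O`. Read in that order, they are the first reaction and the second reaction, and we will take them one at a time. Keep your eye on the numbers on the atoms, each of which belongs to its own drawing.

Start with the first reaction. What goes in? On the left stand an imine, `[H]/[N:1]=[CH:2]\C`, and a formamide with a hydroxy group on its nitrogen, `O=[CH:5][NH:14]O`. In the imine, N1 is doubly bonded to C2. N1 bears a hydrogen, and C2 bears a hydrogen and a methyl group. In the formamide, C5 is the formyl carbon, with its oxygen and its hydrogen, and it is bonded to N14. N14 bears a hydrogen and the hydroxy group.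

Now follow the bonds. Two bonds form and one breaks. N14-C5 breaks, and the formyl carbon parts from the nitrogen that held it. C2-C5 forms, and this new bond puts the formyl group on the imine carbon. N1-N14 forms as well, and it joins the two nitrogens. C2-N1 drops to a single bond. At the transition state the reacting atoms form a ring of four atoms: N1, C2, C5 and N14.

What stands at the end that was absent at the start? Read the product outward from C2. This carbon now carries four different groups, namely the methyl group, a hydrogen, N1 and the formyl group, and the drawing gives it a defined configuration. From N1 the chain runs on to N14, and the hydroxy group stays on N14. Every hydrogen in this drawing ends on the atom where it began.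

All barriers here stand at ωB97M-V/def2-TZVP on geometries from B3LYP-D3(BJ)/def2-SVP in the gas phase; each barrier is counted from the separated molecules. Temperature 298.15 K; zero-point and thermal terms from a frequency calculation at B3LYP-D3(BJ)/def2-SVP. For the first reaction, in kcal/mol: 70.6 in electronic energy, 72.3 with zero-point energy, 70.9 as an enthalpy, 85.2 as a free energy (harmonic, 1 atm), 83.3 as a free energy (low modes after Grimme, 1 M).

Now the second reaction. Its left side holds acetaldehyde, `C[CH:12]=[O:7]`, and glycolaldehyde, `O=[CH:8][CH2:9][OH:4]`. In acetaldehyde, C12 is doubly bonded to O7 and bears a methyl group and a hydrogen. In glycolaldehyde, the formyl carbon C8 is bonded to the methylene carbon C9, and C9 bears O4, the hydroxy oxygen, which carries H4.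

Here three bonds form and two break. C9-C8 breaks, and the formyl carbon parts from the methylene carbon. C12-C9 forms, and the methylene carbon is joined to the carbon of acetaldehyde. C8-O4 forms, and the formyl carbon now stands on the oxygen that was the hydroxy oxygen. O4-H4 breaks and O7-H4 forms, and H4 passes from one oxygen to the other. C12-O7 drops to a single bond. At the transition state the reacting atoms form a ring of six atoms: C12, O7, H4, O4, C8 and C9.

At the end stands a formate ester. C8 keeps its doubly bonded oxygen and its hydrogen, and it reaches C9 through O4. C9 is bonded to C12, which carries the methyl group, a hydrogen and a new hydroxy group made of O7 and the former H4. The other hydrogens stay on the carbons that held them.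

From electronic energy to free energy, the second reaction's barrier in kcal/mol reads 75.4 (electronic energy), 74.4 (zero-point energy added), 73.6 (enthalpy), 86.3 (free energy, harmonic, 1 atm), 84.8 (free energy, low modes after Grimme, 1 M). At 298.15 K a move of the standard state from 1 atm to 1 M takes 1.9 kcal/mol (RT ln 24.46) off both free-energy barriers: two molecules become one saddle point in each reaction. What is left of the last step once the standard state is set aside, 0.0 in the first reaction and +0.4 kcal/mol in the second, is the low modes' treatment after Grimme.

Go back to the drawings and read them against each other. In each one a formyl carbon changes its partner: from nitrogen to carbon in the first reaction, from carbon to oxygen in the second. In each one a double bond of the other partner opens, a carbon-nitrogen double bond in the first reaction and a carbon-oxygen double bond in the second. Each ends with a new carbon-carbon bond and keeps a carbonyl group, an aldehyde in the first reaction and a formate in the second. No drawn molecule in either reaction holds a ring, and no atom carries a formal charge. The elements differ: the first reaction has two nitrogens among its reacting atoms, and the second has carbon, oxygen and hydrogen there. In the first drawing the hydrogens sit on carbon, on nitrogen and on the hydroxy oxygen. In the second drawing they sit on carbon and on the hydroxy oxygen of glycolaldehyde.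

With the two drawings next to each other, in the second reaction a hydrogen is among the atoms whose bonds form or break, in the first reaction none is; both start from two molecules and end as one; the two are paired because their electronic barriers lie within 5.0 kcal/mol, their heavy atoms within three, they share no molecule and are not of one class. The second reaction's barrier is the higher in both: by 4.8 kcal/mol in electronic energy and by 1.5 kcal/mol in free energy (low modes after Grimme, 1 M), a gap narrower by 3.3 kcal/mol. Zero-point energy gives +2.7, the step to enthalpy -0.6, the step to free energy +1.6 and the last step -0.4 kcal/mol to the first reaction's barrier less the second's; a plus raises the first reaction's barrier against the second's. No other step moves the gap as far as zero-point energy does; in 57 of every 100 pairs of this kind (a hydrogen at the changing bonds in one reaction alone; both from two molecules to one) chosen as this one is, computed alike, in which one step leads at all, the same step leads; zero-point energy and the step to enthalpy pull against each other. With zero-point energy the second reaction's barrier changes by -1.0 and the first reaction's by +1.7 kcal/mol: the lower step is the second reaction's.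

In the second reaction, O4-H4 sits in the hydroxy group of glycolaldehyde, on the methylene carbon C9. The drawings show eight bonds to hydrogen at the start of the first reaction and eight at the start of the second. Above 2,500 cm-1 the first reaction has eight modes in the two separate molecules and eight at the saddle point, the second eight and seven; in both the first count equals the number of bonds to hydrogen atoms; in the second reaction one bond to hydrogen breaks, O4-H4, and one such mode is missing at the saddle point; in the first reaction none breaks and none is missing. Of the two zero-point steps the modes above 2,500 cm-1 give -0.7 in the first reaction and -4.2 kcal/mol in the second, the lower in the second reaction; all other modes together give +2.4 in the first and +3.2 kcal/mol in the second. The zero-point step is the lower where a hydrogen is among the atoms whose bonds form or break, as in 67 of 100 pairs of this kind; here every pair of the kind is counted, whichever step leads, and only the two zero-point steps are compared. The modes above 2,500 cm-1 are the stretches of the bonds to hydrogen; in the second reaction the hydrogen whose bond breaks has no such stretch at the saddle point, and that stretch's zero-point energy comes off the barrier; of the gap of 3.5 kcal/mol that the modes above 2,500 cm-1 put between the two zero-point steps, all other modes together close 0.8 kcal/mol again.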